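I start where the forecaster started. The forecaster saw the structures, the bonds that change, the level and the medium. It saw no number of the calculation. So I put the same picture in front of me and read it slowly.

The step as drawn is `CC(=O)[N-:1]/[N+:3](C)=[N:8]/C.CS[C:7]#[C:2]C>>CS[C:7]1=[C:2](C)[N:1](C(C)=O)[N:3](C)[N:8]1C`.

As drawn, from left to right, this step is a 1,3-dipolar cycloaddition of an azimine to an alkyne.

Partner A is `C/[N:8]=[N+:3](\C)[N-:1]C(C)=O`, which bears N1, N3 and N8, and partner B is `C[C:2]#[C:7]SC`, which bears C2 and C7.

I read the atoms. In partner A, N3 stands between N1 and N8. N1 carries the acetyl group and a formal negative charge. N3 carries a methyl group and a formal positive charge. N8 carries a methyl group. In partner B, C7 carries the methylthio group and C2 carries a methyl group. N8-C7 forms. N1-C2 forms. N8-N3 drops to a single bond. C7-C2 is drawn triple on the left and double on the right. The product is a five-membered ring.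

Now the reasoning from the structures alone. The forecaster reasoned that the acyl group would pull negative charge away from N1. It concluded that N1 should be the weaker nucleophile of the two ends. N8 should keep a localized lone pair and should be the better nucleophile. The forecaster expected the sulfur to leave C7 as the carbon best able to accept a nucleophile. Hence N8-C7 should be noticeably shorter at the transition state, and N1-C2 should be the longer bond. The forecaster judged both partners to be reactive. It expected the acyl group and the lost delocalization of the dipole to raise the barrier somewhat. The forecaster pictured the forming bonds as partly developed. It concluded that the transition state should be central on the path.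

I have that in mind. Now I open the calculation.

The saddle point has a single imaginary frequency of 331i cm-1. The path runs in one stage.

Where do the forming bonds stand at the top? The optimised structure has an N8-C7 distance of 2.21 Å at the transition state. The forecast of 2.05 Å for N8-C7 was 0.16 Å too short. The other forming bond comes out with an N1-C2 distance of 2.18 Å. The forecast of 2.35 Å for N1-C2 was 0.17 Å too long. I set them side by side: N8-C7 at the transition state, 2.21 Å, and N1-C2, 2.18 Å, are about the same. In the closed ring I read an N8-C7 distance of 1.42 Å at the product end of the path and an N1-C2 distance of 1.44 Å.

Lengths are one measure. I want a second one. Charges are IAO charges and bond orders are Wiberg bond orders in the IAO basis, at B3LYP-D3(BJ)/def2-SVP. The new bonds show an N8-C7 bond order of 0.30 at the transition state and an N1-C2 bond order of 0.29. The old bonds show an N8-N3 bond order of 1.35, a C7-C2 bond order of 2.36 and an N3-N1 bond order of 1.24. N8-C7 and N1-C2 are about equally far along at the transition state. On average the two forming bonds stand at 29% of their change in bond order at the transition state. The blind forecast that the transition state would be central does not hold: this is an early transition state.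

What do the partners hold at that point? The calculation has a net charge of 0.01 e on partner A at the transition state and a net charge of -0.01 e on partner B at the transition state. Which orbital pair sits closer? The gap from the HOMO of partner B to the LUMO of partner A at B3LYP-D3(BJ)/def2-SVP, 4.0 eV, is smaller than the gap from the HOMO of partner A to the LUMO of partner B at B3LYP-D3(BJ)/def2-SVP, 6.5 eV.

Energies come last. I fix the convention before I use one. The level is ωB97M-V/def2-TZVP//B3LYP-D3(BJ)/def2-SVP in the gas phase and the energies are given in electronic energy, unless something else is named; a barrier is counted from the complex of the two partners. Each partner pays for its new shape. The electronic distortion energy of partner A at B3LYP-D3(BJ)/def2-SVP in the gas phase, 11.3 kcal/mol, and that of partner B, 12.0 kcal/mol, are about the same. Against that stands an electronic interaction energy of -19.4 kcal/mol between the two distorted partners at the transition state at B3LYP-D3(BJ)/def2-SVP in the gas phase. The whole step comes with a reaction energy of -50.8 kcal/mol in electronic energy between the minima at the two ends of the path at ωB97M-V/def2-TZVP//B3LYP-D3(BJ)/def2-SVP in the gas phase. One figure for the climb is a barrier of 4.0 kcal/mol in electronic energy above the separated molecules at B3LYP-D3(BJ)/def2-SVP in the gas phase. The calculation arrives at a barrier of 18.0 kcal/mol in electronic energy above the complex of the two partners at ωB97M-V/def2-TZVP//B3LYP-D3(BJ)/def2-SVP in the gas phase. The blind forecast of 16.0 kcal/mol for the barrier in electronic energy above the complex of the two partners at ωB97M-V/def2-TZVP//B3LYP-D3(BJ)/def2-SVP in the gas phase was 2.0 kcal/mol too low, which counts as a hit.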